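`C[C:8]([CH3:6])=[C:10](C)[N-:5][N+:7]#[C:2]C1OCCO1`

The bond to be made, H6-C2, and the bond to be broken, H6-C6, stand in the labelled reaction `C[C:8]([CH3:6])=[C:10](C)[N-:5][N+:7]#[C:2]C1OCCO1>>C[C:8](=[CH2:6])/[C:10](C)=[N:5]\[N:7]=[CH:2]\C1OCCO1`. The step drawn here, read from left to right, is a [1,6] shift of hydrogen from a methyl group, cis to the dipole on the far carbon of the vinyl group, to the nitrile carbon of an N-vinyl nitrile imine, giving an azine. This shift is one of two rival steps of this nitrile imine, and this calculation does not show it to beat the other, ring closure to a 4H-pyrazole.

The reactant is a nitrile imine, neutral overall, with two formal charges: N5 carries the minus and N7 the plus, and N7 is triply bonded to C2. C2 bears a dioxolane ring of five atoms, attached through the ring carbon that lies between the two oxygens. The vinyl group on N5 is fully substituted, with one methyl group on C10 and two on C8, and one of those two is the C6 methyl group that holds H6. The product is an azine in which the former H6 stands on C2 and C6 is a terminal methylene carbon. C6-C8 rises to a double bond, C8-C10 drops to a single bond, and C10-N5 rises to a double bond. N7-C2 is drawn triple in the reactant and double in the product, and the formal charges on N5 and N7 are gone. C8 and its methyl group now form an isopropenyl substituent on C10. The product is drawn with a defined configuration at both double bonds to nitrogen: across C10-N5, C8 stands cis to N7; across N7-C2, H6 stands cis to N5 and the dioxolane ring trans to it.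

Energies, geometries and harmonic frequencies alike come from B3LYP-D3(BJ)/def2-SVP, gas phase; both reaction energies are taken between the reactant and the product, each at its lowest located minimum, the reactant side's energy being taken off the product side's; in this class one molecule becomes another; ideal gases, 1 atm for each species, 298.15 K: so the free energies are defined; the entropy term is the step's change of entropy times minus the temperature, and entropy that is lost gives that term a plus sign. This step has an electronic reaction energy of -18.5 kcal/mol; in free energy it stands at -16.9 kcal/mol: a correction of +1.6 kcal/mol. The entropy term alone comes to +1.4 kcal/mol: as many molecules leave as entered, and what changes is mostly vibration; the remaining +0.2 kcal/mol of the correction comes from zero-point energy and thermal enthalpy. Leaving the class aside and counting all 17,607 computed steps in which one molecule becomes another, none larger than 26 non-hydrogen atoms, the corrections have their median at +0.1 kcal/mol; -1.6 kcal/mol to +3.1 kcal/mol holds four in five; a step of an unknown class can go by the rule by the count of molecules: its electronic reaction energy alone, with a margin of 3.0 kcal/mol. Within the class, over 99 counted steps, the correction has its median at +1.4 kcal/mol; +0.6 kcal/mol to +2.5 kcal/mol holds four of five; the step told here stands inside that range. The class's own rule puts the reaction energy in free energy of a further step of the class at its electronic reaction energy plus 1.4 kcal/mol, margin 1.1 kcal/mol, and at least four in five of the counted corrections lie that near the median; a margin here is on the correction alone, not on the reaction energy's own accuracy; the class's margin, 1.1 kcal/mol, is more than half of its median correction's 1.4 kcal/mol: the class's rule tells the sign of the correction rather than its size. On this step the rule by the count of molecules adds nothing: -18.5 kcal/mol against -16.9 kcal/mol computed, 1.6 kcal/mol apart, inside the count's margin of 3.0 kcal/mol. By the class's median, -18.5 kcal/mol plus 1.4 kcal/mol, the estimate for this step is -17.1 kcal/mol: a gap of 0.2 kcal/mol to the computed -16.9 kcal/mol, inside the class's margin of 1.1 kcal/mol; of the two the class's rule lands nearer.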